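`C[CH2:1][OH:4].FC(F)(F)[C:2](C1CC1)=[O:3]>>C[CH:1]=[O:4].FC(F)(F)[C@H:2](C1CC1)[OH:3]`

`C[CH2:1][OH:4].FC(F)(F)[C:2](C1OCCO1)=[O:3]>>C[CH:1]=[O:4].FC(F)(F)[C@H:2](C1OCCO1)[OH:3]`

As drawn, from left to right, either reaction is an uncatalysed transfer of two hydrogens from an alcohol to a carbonyl group.

The one change between the two structures is the ring on C2, the carbonyl carbon of the ketone: the cyclopropyl member carries there a three-membered ring of carbon atoms, and the 1,3-dioxolan-2-yl member a five-membered ring with two oxygen atoms, bound through the ring carbon that stands between those oxygens. This group sits directly on an atom that gains a bond, and none of its own bonds is among those drawn as changing. In both ketones C2 also bears a trifluoromethyl group and a double bond to O3. The alcohol, the same in both members, is ethanol: C1 holds a methyl group, H1 and O4, and O4 holds H4. In both reactions two bonds form, H1-C2 and H4-O3, and two break, H1-C1 and O4-H4. H1 passes from C1 to C2, and H4 passes from O4 to O3. C1-O4 rises to a double bond, and C2-O3 drops to a single bond. The products are acetaldehyde, common to both members, and a secondary alcohol in which C2 carries the former H1, the hydroxyl group made of O3 and the former H4, the trifluoromethyl group and the member's ring.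

The level B3LYP-D3(BJ)/def2-SVP and the gas phase apply to every barrier here; a barrier means, for both members, the height above the separated molecules; both kinds of energy rest on the geometries computed at B3LYP-D3(BJ)/def2-SVP, and the harmonic frequencies are computed there too; gaps of 1.0 kcal/mol or less are left uncalled; a free energy here means 298.15 K and an ideal gas at 1 atm for every molecule; the free energy, unlike the electronic energy, counts that two separate molecules give up free motion to reach one saddle point. In electronic energy one finds a barrier of 16.8 kcal/mol for the cyclopropyl member and of 10.0 kcal/mol for the 1,3-dioxolan-2-yl member; the gap is 6.8 kcal/mol, and the lower barrier is the 1,3-dioxolan-2-yl member's. The cyclopropyl member comes to a barrier of 26.7 kcal/mol in free energy, the 1,3-dioxolan-2-yl member to one of 20.2 kcal/mol: the two lie 6.5 kcal/mol apart, and the 1,3-dioxolan-2-yl member has the lower barrier. The cyclopropyl member's barrier moves by +9.9 kcal/mol from electronic energy to free energy, the 1,3-dioxolan-2-yl member's by +10.2 kcal/mol; the gap between the two, counted as the 1,3-dioxolan-2-yl member's barrier less the cyclopropyl member's, changes from -6.8 kcal/mol to -6.5 kcal/mol, by 0.3 kcal/mol. For the 250 pairs counted in this class, which 226 reactions make up, 9.8 kcal/mol is the median size of a barrier's move and 0.5 kcal/mol that of a gap's; eight of ten gaps move by 0.9 kcal/mol or less; 136 of the pairs have a gap that is called in electronic energy: in free energy the order is kept in 110 of these, turned round in none and too close to call in 26; the count takes in this pair too. Should a further pair of this class come up, the gap in free energy is estimated as the gap in electronic energy, plus or minus 0.9 kcal/mol in eight cases of ten; a barrier by itself moves by 9.8 kcal/mol in the median, at least twice as far as a gap (0.5 kcal/mol); the 0.9 kcal/mol comes from the spread of the gaps' moves and says nothing of the error of the harmonic treatment. With 0.3 kcal/mol, the move of this pair's gap lies within the allowance of 0.9 kcal/mol; the 1,3-dioxolan-2-yl member has the lower barrier in electronic energy and in free energy alike: the order holds.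

How often such an estimate holds was counted on some computed cases of the class; for further cases it may hold less often.

B3LYP-D3(BJ)/def2-SVP puts the electronic barriers too low: on the same geometries ωB97M-V/def2-TZVP gives 26.4 kcal/mol for the cyclopropyl member and 20.1 kcal/mol for the 1,3-dioxolan-2-yl member.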